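The reacting atoms of `[BH3-:9][NH3+:8].C[C@@H](c1ccncc1)[CH:7]=[O:6]>>[BH2:9][NH2:8].C[C@@H](c1ccncc1)[CH2:7][OH:6]` sit in two molecules. In the amine borane `[BH3-:9][NH3+:8]`, B9 is bonded to N8 and to three hydrogens, H9 among them, and carries the formal negative charge; N8 bears three hydrogens, H8 among them, and carries the formal positive charge. In the aldehyde `C[C@H]([CH:7]=[O:6])c1ccncc1`, C7 is bonded to one hydrogen, doubly to O6, and to a stereocentre that bears a methyl group, a hydrogen and a pyridine ring, joined at the ring carbon opposite the ring nitrogen.

The step drawn here, read from left to right, is a transfer of two hydrogens from an amine borane to a carbonyl group.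

Two molecules stand on the product side. In the aminoborane `[BH2:9][NH2:8]`, B9 is bonded to N8, each of them bears two hydrogens, and neither carries a formal charge. In the alcohol `C[C@H]([CH2:7][OH:6])c1ccncc1`, C7 bears two hydrogens, the former H9 one of them, and O6 is a hydroxyl oxygen bearing the former H8. H9 passes from B9 to C7: B9-H9 breaks and H9-C7 forms. H8 passes from N8 to O6: H8-N8 breaks and H8-O6 forms. C7-O6 drops to a single bond.

By reaction energy is meant the difference between the separate, relaxed molecules of the two sides; the energies are electronic, in the gas phase; one set of geometries, optimised at B3LYP-D3(BJ)/def2-SVP, serves both levels. At M06-2X/def2-TZVP this step's reaction energy is -27.2 kcal/mol; at ωB97M-V/def2-TZVP it is -24.7 kcal/mol; the shift is +2.5 kcal/mol. In this class, with 296 steps counted, the same change of level shifts the reaction energy by +2.3 kcal/mol in the median, by +2.0 kcal/mol to +2.7 kcal/mol in eight of ten; among those counted, this step lies inside that span. As to a further step of the class, add 2.3 kcal/mol to the value at M06-2X/def2-TZVP, and the result estimates that step's reaction energy at ωB97M-V/def2-TZVP; 0.4 kcal/mol is the margin, as far as that span reaches from the median; it is the shift's spread that the margin measures: how near either level comes to the true value is another matter. On this step: -27.2 kcal/mol plus 2.3 kcal/mol gives -24.9 kcal/mol, where ωB97M-V/def2-TZVP gives -24.7 kcal/mol, 0.2 kcal/mol away, inside the margin.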